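Which bonds have to be made and broken in `C[CH:2](C)[C:4](C)(C)[S@@:3](C)=[O:8]>>C[C:2](C)=[C:4](C)C.C[S:3][OH:8]`, and how high is the barrier of this step? As drawn, from left to right, this step is a sulfoxide syn elimination.

H2-O8 has to form. H2-C2 and C4-S3 have to break. C2-C4 rises to a double bond, and S3-O8 drops to a single bond. These five changes fall on five named atoms: H2, C2, C4, S3 and O8.

The reactant is a sulfoxide with no formal charge on any atom as drawn. Its carbon skeleton around the reacting centre is the pair C2 and C4, joined by a single bond. C2 carries two methyl groups, H2 and C4. H2 is the one hydrogen on C2. C4 carries two methyl groups, C2 and S3, and it bears no hydrogen. S3 carries C4, a methyl group and O8, and O8 is drawn with a double bond to S3 and with nothing else attached. S3 is drawn as a stereocentre with a defined configuration. Along the bonds of the reactant, H2 and O8 are connected through C2, C4 and S3. The five methyl groups carry no labels, and none of their bonds changes. The reactant holds seven carbon atoms, and the products share them six and one.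

The products are two molecules. One, `C[C:2](C)=[C:4](C)C`, is an alkene with the new double bond between C2 and C4, and each of these carbons now bears two methyl groups. The other, `C[S:3][OH:8]`, has the new bond H2-O8: S3 now bears a methyl group and O8, and O8 bears the former H2.

B3LYP-D3(BJ)/def2-SVP, gas phase, for energies, geometries and harmonic frequencies alike; in this class one molecule passes through the saddle point, and both barriers count from the reactant at its lowest located minimum. Vibrations keep half a quantum each even at absolute zero: the zero-point energy; its change on the way to the saddle point goes into the barrier. This reaction's barrier: 22.7 kcal/mol in electronic energy, 18.6 kcal/mol with zero-point energy; the correction is -4.1 kcal/mol. Four in five of 66 counted reactions of the class show a correction from -4.3 kcal/mol to -3.6 kcal/mol, median -4.0 kcal/mol. A margin of 0.4 kcal/mol around the electronic barrier less 4.0 kcal/mol took in at least four in five of these reactions: keep it for a further reaction. Here: 22.7 kcal/mol less 4.0 kcal/mol leaves 18.7 kcal/mol, against 18.6 kcal/mol computed: 0.1 kcal/mol apart, inside the margin. With the geometries unchanged, a better level, ωB97M-V/def2-TZVP, gives this step an electronic barrier of 35.8 kcal/mol.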